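In `C[Si](C)(C)[C:7]([CH2:4][CH2:9][CH:6]=[CH2:5])=[CH2:8]>>C[Si](C)(C)[C:7](=[CH2:4])[CH2:8][CH2:5][CH:6]=[CH2:9]`, the bond to be made is C5-C8 and the bond to be broken is C4-C9. As drawn, from left to right, this step is a Cope rearrangement.

The reactant `C=CCCC(=C)[Si](C)(C)C` is an open chain of six carbon atoms, read along it as C8, C7, C4, C9, C6, C5, with one double bond between C7 and C8 and another between C5 and C6. C8 and C5 are the two methylene ends of the chain, each bearing two hydrogens, and the new bond joins them. C4 and C9 are the two methylene groups in the middle, joined by the single bond that breaks. C6 bears one hydrogen. C7 bears none: it carries the trimethylsilyl group, the one substituent on the chain, and no bond to silicon is among those that change. No atom carries a formal charge, and no ring stands in the drawn molecule. At the saddle point the six reacting atoms C4, C5, C6, C7, C8 and C9 form a ring, a chair.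

In the product `C=CCCC(=C)[Si](C)(C)C`, C5-C8 is the new bond in the middle of the chain, and C4-C7 and C6-C9 are the new double bonds, while C7-C8 and C5-C6 are now single bonds. C7 keeps the trimethylsilyl group and has C4 as its methylene end; C9 is the methylene end on C6. Read without labels, reactant and product are one and the same structure, with the silyl-bearing alkene and the terminal alkene joined by a two-carbon link on both sides of the arrow.

Counted from the reactant at its lowest located minimum: electronic energies, gas phase, geometries from B3LYP-D3(BJ)/def2-SVP throughout. 31.6 kcal/mol at B3LYP-D3(BJ)/def2-SVP, 36.8 kcal/mol at ωB97M-V/def2-TZVP: this step's barrier moves by +5.2 kcal/mol between the two. The class's own record, 506 steps computed alike: a median move of +7.2 kcal/mol, eight of ten from +5.5 kcal/mol to +9.3 kcal/mol: this step lies under the lower end of that span. Add the class's median to a barrier at B3LYP-D3(BJ)/def2-SVP: in eight of ten or more of these steps the sum lay within 2.1 kcal/mol of the barrier at ωB97M-V/def2-TZVP; on a next step of the class allow for as much. Tried on this step: 38.8 kcal/mol expected, 36.8 kcal/mol found at ωB97M-V/def2-TZVP: off by 2.0 kcal/mol, inside the allowance.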